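Which bonds have to be made and broken in `C=CC(=O)OC[CH:1]=[CH2:10].C[C:9](=[O:6])[O:5][OH:7]>>C=CC(=O)OC[C@@H:1]1[CH2:10][O:7]1.C[C:9]([OH:6])=[O:5]`, and what do its structures look like on each side?

The step drawn here, read from left to right, is an epoxidation of an alkene by a peracid (the Prilezhaev reaction).

C10-O7 forms, C1-O7 forms and H7-O6 forms. O7-O5 breaks and O7-H7 breaks. C10-C1 drops to a single bond, C9-O6 drops to a single bond and O5-C9 rises to a double bond.

The alkene partner, `[CH2:10]=[CH:1]COC(=O)C=C`, is the allyl ester of acrylic acid, and C1 and C10 are the two carbons of its allyl double bond. C10 is the methylene end and bears two hydrogens; C1 bears one hydrogen and the methylene carbon that links it to the ester oxygen. The other reactant, `C[C:9](=[O:6])[O:5][OH:7]`, is peracetic acid: C9 carries a methyl group, a double bond to O6 and a single bond to O5, and O5 is joined to O7, which bears H7.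

On the product side, `C=CC(=O)OC[C@@H:1]1[CH2:10][O:7]1` is an ester of acrylic acid with a three-membered ring of C1, C10 and O7, and C1 is drawn as a stereocentre of one defined configuration. The second product, `C[C:9](=[O:5])[OH:6]`, is acetic acid, with the former H7 on O6 and O5 as its carbonyl oxygen.

The energies are electronic, in the gas phase; each reaction energy is taken between the separate, relaxed molecules of the two sides; the geometries come from B3LYP-D3(BJ)/def2-SVP and stay the same at both levels. At B3LYP-D3(BJ)/def2-SVP this step's reaction energy is -48.4 kcal/mol; at B3LYP-D3(BJ)/def2-TZVP it is -45.5 kcal/mol, a shift of +2.9 kcal/mol. In this class, with 503 steps counted, the same change of level shifts the reaction energy by +2.8 kcal/mol in the median, by +2.3 kcal/mol to +3.4 kcal/mol in eight of ten; this step is among those counted and lies inside that span. For a further step in this class, add 2.8 kcal/mol to its reaction energy at B3LYP-D3(BJ)/def2-SVP to estimate the one at B3LYP-D3(BJ)/def2-TZVP, usually to within 0.6 kcal/mol, that span's farthest reach from its median; what the margin covers is the shift's spread among the counted steps, not the error of either level. For this step the rule yields -48.4 kcal/mol plus 2.8 kcal/mol, that is -45.6 kcal/mol; at B3LYP-D3(BJ)/def2-TZVP the calculation gives -45.5 kcal/mol; the difference, 0.1 kcal/mol, is inside the margin.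

How often such an estimate holds was counted on some computed cases of the class; for further cases it may hold less often.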